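Note to self, this step: `c1ccc(C(O)=O)c(C(C/[CH:9]=[C:3](/[O:7][CH2:1][CH:6]=[CH2:8])c2c(cccc2)C(O)=O)=O)c1>>c1cc(c(C(=O)O)cc1)C(C[C@@H:9]([C:3](=[O:7])c1ccccc1C(O)=O)[CH2:8][CH:6]=[CH2:1])=O`.

The forecaster thought first of the aryl ring on C3. It reasoned that this ring could stabilise a polarised transition state, with charge on the oxyallyl fragment and the complementary charge on the allyl fragment. The ortho carboxylic acid was thought to twist the ring and limit conjugation, and the forecaster judged it mildly electron withdrawing as well. The alkyl substituent on C9 should add some cost at the forming bond, and it should also make that terminus slightly richer in electrons. The acid groups might make a weak contact with O7 or with the developing carbonyl, which would favour the polarised transition state. The same contact in the reactant minimum might cancel part of that gain. The forecaster concluded that these effects would net out to a barrier somewhat reduced by them.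

For the bonds, the forecaster pictured a dissociative transition state, with bond breaking running ahead of bond making. C1-O7 should be strongly stretched, and the substituent at C3 and any weak contact to O7 should loosen it slightly. C8-C9 should stay long, since carbon-carbon bonding would only be beginning and the substituted C9 would resist close approach.

As drawn, the step is the Claisen rearrangement of an allyl enol ether.

Reading the drawing: in the product C8-C9 is a new bond and C1-O7 is lost, O7-C3 becomes a double bond and C3-C9 drops to a single bond, and C6-C1 becomes double while C8-C6 becomes single.

The origin of the structures and energies is a neural network potential named OrbMol v2. For everything below, gas-phase electronic energy is meant, counted from the minimum on the reactant side.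

Overall the step carries a -19.0 kcal/mol reaction energy from the first minimum to the last. The climb to the saddle point comes out as a 29.1 kcal/mol barrier. The blind forecast of 26.0 kcal/mol for the barrier lies 3.1 kcal/mol under the calculated value. The barrier rests on a single initial conformer.

Now the geometry and the bonding. The bond orders are Wiberg values, from GFN2-xTB. Over the allyl carbons the computation returns a C6-C1 bond order of 1.37 at the saddle point beside a C8-C6 bond order of 1.52. Around C3 there is a C3-C9 bond order of 1.40 beside an O7-C3 bond order of 1.34.

For the breaking bond, the optimised structures show C1-O7 at 1.44 Å at the reactant end and C1-O7 measuring 1.86 Å at the transition state, with a C1-O7 bond order of 0.47. The forecast of 2.00 Å for C1-O7 is 0.14 Å longer than the calculated value.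

On the forming bond, the computed geometries give C8-C9 of length 1.54 Å in the path's last minimum and C8-C9 measuring 2.16 Å at the saddle point, with a C8-C9 bond order of 0.37. The guess of 2.30 Å for C8-C9 is 0.14 Å longer than the calculated value. The potential mimics ωB97M-V/def2-TZVPD. To agree with DFT on similar steps, the energy of the saddle point was lowered by three tenths of a kcal/mol.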